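`C[CH2:5][C:1]1([N+:3](=[O:8])[O-:4])CCCCC1`

Two bonds have to break and one has to form: H5-C5 and C1-N3 break, H5-O4 forms, in `C[CH2:5][C:1]1([N+:3](=[O:8])[O-:4])CCCCC1>>C[CH:5]=[C:1]1CCCCC1.[N:3](=[O:8])[OH:4]`. As drawn, from left to right, this step is a five-centre loss of nitrous acid from a nitroalkane.

Let me look at the atoms. The reactant holds a six-membered carbon ring. C1 belongs to that ring and carries the nitro group through N3. C5 is the next carbon along the side chain, bonded to C1, to a methyl group and to H5. O4 is one of the two nitro oxygens, and O8 is the other. H5 has to travel from C5 to O4. In the drawing, C5-C1 rises to a double bond, and the ring stays whole.

I have two questions. Does the hydrogen shift belong to the same event as the loss of N3 from C1? Do H5-C5 and H5-O4 move as a pair? The path runs in one stage, and along the path H5-C5 and H5-O4 change together.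

Now I inspect the saddle point. It has 1.31 Å for H5-O4 and 1.32 Å for H5-C5 and 2.39 Å for C1-N3 at the transition state. I set these against the start, with an H5-C5 distance of 1.10 Å at the reactant end of the path and a C1-N3 distance of 1.55 Å.

Charges are IAO charges and bond orders are Wiberg bond orders in the IAO basis, at B3LYP-D3(BJ)/def2-SVP. How far has each bond come by now? H5-C5 has covered 55% of the way to its product bond order at the transition state, and H5-O4 has covered 48% of the way to its product bond order. C1-N3 has covered 81% of the way to its product bond order. In bond orders, the bond order of H5-C5 at the transition state, 0.45, is larger than that of C1-N3, 0.16. Bond by bond, at the transition state, C1-N3 is further along than H5-O4, and at the transition state, H5-C5 is less advanced than C1-N3.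

Where does that put the structure between the two ends? The three forming and breaking bonds have made 61% of their change in bond order on average at the transition state, and the saddle point is late. How even is the change across the bonds? I get a synchronicity of 0.84 at the transition state.

What happens to the charges as N3 leaves C1 and H5 moves? N3 carries a charge of 0.54 e on N3 at the reactant end of the path and a charge of 0.24 e on N3 at the transition state. H5 has a charge of 0.13 e on H5 at the reactant end of the path and a charge of 0.27 e on H5 at the transition state.

Now the energy. The setting, unless another is named: electronic energy, ωB97X-D/def2-TZVP//B3LYP-D3(BJ)/def2-SVP, the gas phase, with a barrier measured from the reactant at its lowest located minimum. How high is the climb? The calculation gives a 45.0 kcal/mol barrier in electronic energy above the reactant at its lowest located minimum at ωB97X-D/def2-TZVP//B3LYP-D3(BJ)/def2-SVP in the gas phase. And where does the step end? I arrive at a reaction energy that comes to 24.3 kcal/mol in electronic energy between the separate, relaxed molecules of the two sides at ωB97X-D/def2-TZVP//B3LYP-D3(BJ)/def2-SVP in the gas phase.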